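`O=[C:4]=[CH2:9].FC[C:8]#[CH:5]`

The ketene carries its oxygen on C4 and two hydrogens on C9, and the alkyne carries a fluoromethyl group on C8 and one hydrogen on C5: `O=[C:4]=[CH2:9].FC[C:8]#[CH:5]>>O=[C:4]1[CH2:9][C:8](CF)=[CH:5]1`. The step drawn here, read from left to right, is a [2+2] cycloaddition of a ketene with an alkyne to a cyclobutenone. The left side holds two separate molecules: the ketene `[CH2:9]=[C:4]=O`, with a double bond between C4 and C9, and the terminal alkyne `[CH:5]#[C:8]CF`, with a triple bond between C8 and C5. The right side holds one molecule, the cyclobutenone `O=[C:4]1[CH:5]=[C:8](CF)[CH2:9]1`, a four-membered ring of C4, C9, C8 and C5. Two bonds are new on the product side: C9-C8 joins the methylene end of the ketene to the alkyne carbon bearing the fluoromethyl group, and C4-C5 joins the carbonyl carbon to the alkyne carbon bearing hydrogen. No bond is gone outright. C9-C4 drops to a single bond, and C5-C8 is the double bond of the ring. The geometries come from B3LYP-D3(BJ)/def2-SVP and stay the same at both levels; all energies are electronic energies in the gas phase; by reaction energy is meant the difference between the separate, relaxed molecules of the two sides. The reaction energy of this step is -44.4 kcal/mol at B3LYP-D3(BJ)/def2-SVP, -40.9 kcal/mol at ωB97M-V/def2-TZVP; that is a shift of +3.5 kcal/mol. In this class, with 76 steps counted, the median shift is +2.2 kcal/mol, with eight of ten between +0.3 kcal/mol and +3.5 kcal/mol; this step, one of those counted, lies at the upper end of that span. As to a further step of the class, add 2.2 kcal/mol to the value at B3LYP-D3(BJ)/def2-SVP, and the result estimates that step's reaction energy at ωB97M-V/def2-TZVP, give or take 1.9 kcal/mol (how far that span reaches from its median); it is the shift's spread that the margin measures: how near either level comes to the true value is another matter. Worked on this step, -44.4 kcal/mol plus 2.2 kcal/mol makes -42.2 kcal/mol, where ωB97M-V/def2-TZVP gives -40.9 kcal/mol; the difference, 1.3 kcal/mol, is inside the margin.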